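Student: How high is the barrier of this step, `CC(=O)[N:7]=[S@@:5](C(F)(F)F)[CH2:9][C:4](C)=[CH2:2]>>CC(=O)[N:7]([CH2:2][C:4](C)=[CH2:9])[S:5]C(F)(F)F`, and how far does that number differ from one level of theory to another?

Tutor: Start with the bonds that change: C2-N7 forms and C9-S5 breaks. Now read the left side of the drawing. S5 carries the trifluoromethyl group, is double-bonded to N7 and holds C9, a methylene group. N7 carries the acetyl group. C9 is joined to C4, which bears a methyl group and is double-bonded to the methylene end C2. On the right side, N7 holds S5, the acetyl group and C2, while S5 is bonded to N7 and the trifluoromethyl group. As drawn, C4-C9 rises to a double bond, and C2-C4 and S5-N7 each drop to a single bond. The three carbons C9, C4 and C2 stay one chain, but that chain is now attached through its other end.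

The step drawn here, read from left to right, is a [2,3] rearrangement of an allyl sulfilimine to an N-allyl sulfenamide.

The saddle point and the minima on both sides were optimised at one level, B3LYP-D3(BJ)/def2-SVP, in gas phase. Every other level here is a single point on those same structures. Three questions are open. What does each of the other levels do to the barrier? How high is the barrier at each level? What is the reaction energy at each?

Here the level is B3LYP-D3(BJ)/def2-SVP in the gas phase, energies are told in electronic energy and a barrier is measured from the reactant at its lowest located minimum, save where something else is named. Take the two levels that share one basis set, then the one that has the basis set of the geometry's own level. For the first of these, from B3LYP-D3(BJ)/def2-SVP to B3LYP/6-31G(d)//B3LYP-D3(BJ)/def2-SVP the barrier, counted from the reactant at its lowest located minimum, rises by 2.9 kcal/mol (this shift includes the effect of dropping the dispersion correction); both barriers are in electronic energy in the gas phase. For the second, from B3LYP-D3(BJ)/def2-SVP to M06-2X/6-31G(d)//B3LYP-D3(BJ)/def2-SVP the barrier, counted from the reactant at its lowest located minimum, rises by 5.3 kcal/mol; both barriers are in electronic energy in the gas phase. With the basis set kept, from B3LYP-D3(BJ)/def2-SVP to PBE0-D3(BJ)/def2-SVP//B3LYP-D3(BJ)/def2-SVP the barrier, counted from the reactant at its lowest located minimum, rises by 3.7 kcal/mol; both barriers are in electronic energy in the gas phase.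

Now for the barriers themselves, with the geometry's own level at the head and the others in that same order. One set of structures, the saddle point and the minima on both sides as optimised at B3LYP-D3(BJ)/def2-SVP, gives a barrier in electronic energy above the reactant at its lowest located minimum in the gas phase of 12.5 kcal/mol at B3LYP-D3(BJ)/def2-SVP, 15.4 kcal/mol at B3LYP/6-31G(d), 17.8 kcal/mol at M06-2X/6-31G(d) and 16.2 kcal/mol at PBE0-D3(BJ)/def2-SVP.

That leaves the other end of the step, the product `C=C(C)CN(SC(F)(F)F)C(C)=O` set against the reactant `C=C(C)C[S@@](=NC(C)=O)C(F)(F)F`. The calculation assigns the step a reaction energy of -36.4 kcal/mol at B3LYP-D3(BJ)/def2-SVP in the gas phase, in electronic energy, between the reactant and the product, each at its lowest located minimum. Next stands a reaction energy of -32.3 kcal/mol at B3LYP/6-31G(d)//B3LYP-D3(BJ)/def2-SVP in the gas phase, in electronic energy, between the reactant and the product, each at its lowest located minimum. Then comes a reaction energy of -36.4 kcal/mol at M06-2X/6-31G(d)//B3LYP-D3(BJ)/def2-SVP in the gas phase, in electronic energy, between the reactant and the product, each at its lowest located minimum. The remaining entry is a reaction energy of -35.9 kcal/mol at PBE0-D3(BJ)/def2-SVP//B3LYP-D3(BJ)/def2-SVP in the gas phase, in electronic energy, between the reactant and the product, each at its lowest located minimum. Outside that comparison, ωB97M-V/def2-TZVP, which benchmarks usually find more accurate, gives this step a barrier of 22.6 kcal/mol and a reaction energy of -29.2 kcal/mol on the same geometries.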